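In `C/[CH:6]=[CH:1]/[C:9](O)=[C:4]=N>>[H]/N=[C:4]1\[C:9](O)=[CH:1][CH:6]1C` the one bond to be made joins C6 to C4, and the three bonds of the carbon chain between them change order. In this step a carbon-carbon bond forms, a carbon-carbon single bond becomes a double bond and two carbon-carbon double bonds become single bonds; the steps of its class, steps that start from one molecule, taken from a public data set and computed anew, all share this pattern of bonds between the same elements. Membership goes by the changing bonds and by which of them share an atom, not by what else the molecule bears; the largest member has 10 non-hydrogen atoms. The reactant is one open-chain molecule, a ketenimine whose four chain carbons run C6, C1, C9, C4. C6 carries a methyl group and one hydrogen and is joined by a double bond to C1, which carries one hydrogen. C9 carries a hydroxyl group and stands between C1, to which it is singly bonded, and C4, to which it is doubly bonded. C4 bears no hydrogen and has a second double bond, to a nitrogen that carries one hydrogen. The two ends of the chain, C6 and C4, are the atoms that join: C6-C4 forms. C9-C4 drops to a single bond, C1-C6 drops to a single bond, and C9-C1 rises to a double bond. At the saddle point C6, C1, C9 and C4 make up a ring of four atoms. The product is a cyclobutene ring whose alkene lies between C9, still bearing the hydroxyl group, and C1; C6 is now a saturated ring carbon bearing the methyl group, and C4 is a ring carbon with an exocyclic imine. Gas phase, electronic energies, barriers from the minimum at the reactant end of the path; the geometries come from B3LYP-D3(BJ)/def2-SVP. This step's barrier is 27.1 kcal/mol at B3LYP-D3(BJ)/def2-SVP and 27.7 kcal/mol at ωB97M-V/def2-TZVP: it moves by +0.6 kcal/mol. Over 388 steps of the class, computed alike, that change has a median of +1.2 kcal/mol; its middle eight tenths run from -0.1 kcal/mol to +2.5 kcal/mol: this step lies inside that span. A median move of +1.2 kcal/mol is less than the scatter around it: the allowance counts for more than the median; for a next step of this class computed alike, add the class's median to its barrier at B3LYP-D3(BJ)/def2-SVP and allow 1.3 kcal/mol either way for the barrier at ωB97M-V/def2-TZVP: the sum lay that near in eight of ten or more of the steps counted. With nothing added this step's barrier at B3LYP-D3(BJ)/def2-SVP lies 0.6 kcal/mol from the one at ωB97M-V/def2-TZVP; the class's median brings it to 28.3 kcal/mol, which is 0.6 kcal/mol off: within the allowance. This step is one of the 388 steps counted.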